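At the reactant end of the path stand two separate molecules, `C=CC[N+:9](=[CH2:1])[O-:4]` and `c1cncc([C:7]#[CH:3])c1`. In the nitrone, N9 carries a positive formal charge and O4 a negative one. N9 is joined to O4 by a single bond, to the methylene carbon C1 by a double bond, and to an allyl group. In the alkyne, C3 and C7 are joined by a triple bond. C3 is the terminal carbon with its hydrogen, and C7 bears a pyridine ring.

As drawn, from left to right, this step is a 1,3-dipolar cycloaddition of a nitrone to an alkyne.

The drawn product, `C=CC[N:9]1[CH2:1][CH:3]=[C:7](c2cccnc2)[O:4]1`, shows which bonds are at stake. Two bonds must form: C1-C3, which joins the methylene carbon to the terminal alkyne carbon, and O4-C7, which joins the oxygen to the carbon bearing the pyridine ring. C1-N9 drops to a single bond. C3-C7 is drawn as a double bond in the product, and the formal charges on N9 and O4 are gone. The atoms N9, C1, C3, C7 and O4 make up a five-membered ring in the product. The allyl group on N9 and the pyridine ring on C7 appear there as they appear in the reactants.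

How far apart do the atoms of the two new bonds stand on the climb? Unless something else is named, an energy here is an electronic energy at B3LYP-D3(BJ)/def2-SVP in the gas phase, and a barrier is counted from the complex of the two partners. By bond order is meant the Wiberg bond order in the IAO basis, by charge the IAO charge. There are two gaps to look at, the one between C1 and C3 and the one between O4 and C7. At 24% of the stretch of the path in which the bonds change the electronic energy at B3LYP-D3(BJ)/def2-SVP in the gas phase is 11.8 kcal/mol above the complex of the two partners, with C1-C3 at 2.34 Å (bond order 0.19), O4-C7 at 2.35 Å (0.14).

Where on the path does the transition state lie, and how high is it? The transition state lies at 37% of the stretch of the path in which the bonds change. Judged by how far the bond changes have come, the transition state is early. The height of this saddle point comes out as a 13.7 kcal/mol barrier in electronic energy above the complex of the two partners at B3LYP-D3(BJ)/def2-SVP in the gas phase. Beside it stands a 17.4 kcal/mol barrier in electronic energy above the complex of the two partners at ωB97M-V/def2-TZVP//B3LYP-D3(BJ)/def2-SVP in the gas phase.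

What do the two gaps look like on the product side of the saddle point? The next place to look at is a point in that part of the path, with the same two pairs of atoms in view. At 49% of the stretch of the path in which the bonds change the electronic energy at B3LYP-D3(BJ)/def2-SVP in the gas phase is 11.4 kcal/mol above the complex of the two partners, with C1-C3 at 1.97 Å (bond order 0.57), O4-C7 at 2.13 Å (0.38). At 49% of that stretch the path is not yet at its end: the energy there lies 55.9 kcal/mol above the minimum at the product end of the path. The step as a whole comes with a -44.5 kcal/mol reaction energy in electronic energy between the minima at the two ends of the path at B3LYP-D3(BJ)/def2-SVP in the gas phase.

Do the two new bonds change together or one after the other? Along the path the bonds change in one stage. In the calculation, along the path O4-C7 lags behind C1-C3. Each new bond can also be placed on the path by its own midpoint of change. C1-C3 is half changed at 45% of the stretch of the path in which the bonds change, and O4-C7 is half changed at 61% of that stretch.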